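`COC(=O)[C:7]1=[C:9](C(=O)OC)[CH2:2][S:4](=O)(=O)[CH2:5]1`

Start with the groups. C7 and C9 are the two alkene carbons of the ring, and each carries a methyl ester group. Next to them stand C2 and C5: C2 is bonded to C9, C5 is bonded to C7, and both are plain methylene carbons with nothing on them but two hydrogens and their ring neighbours. Both methylene carbons are bonded to S4, which also carries two oxygens, doubly bonded as drawn. So S4 is flanked by C2 and C5, and no ester group stands on either of them. Going round the ring gives C7, C9, C2, S4, C5 and back to C7: five ring atoms, four carbons and one sulfur.

The whole step as drawn: `COC(=O)[C:7]1=[C:9](C(=O)OC)[CH2:2][S:4](=O)(=O)[CH2:5]1>>COC(=O)[C:7]([C:9](C(=O)OC)=[CH2:2])=[CH2:5].O=[S:4]=O`.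

Reading across the arrow, the ring is gone. S4 leaves with both its oxygens as `O=[S:4]=O`, and the four carbons stay on as the open chain `[CH2:2]=[C:9]([C:7](=[CH2:5])C(=O)OC)C(=O)OC`. S4 starts with four neighbours, two carbons and two oxygens, and ends with the two oxygens alone. Two bonds break, the two that tie the sulfur to carbon: C2-S4 breaks, and C5-S4 breaks. The chain C5, C7, C9, C2 already stands in the ring. What changes along that chain is where its double bonds lie. C2-C9 rises to a double bond. C7-C5 rises to a double bond. C9-C7 drops to a single bond. That turns one carbon-carbon double bond in the middle of the chain into two at its ends, so C2 and C5 become the methylene ends of a diene, and C7 and C9 are its inner carbons, still bearing their ester groups. The ester groups themselves keep all their bonds as drawn.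

How high is the saddle point on the way from this ring to the diene and sulfur dioxide?

Energies are electronic, at B3LYP-D3(BJ)/def2-SVP; the barrier is counted from the minimum at the reactant end of the path; each number in a solvent rests on single points at the gas-phase geometries and is set against the gas phase; 0.5 kcal/mol or less counts as about the same. For this step the calculation arrives at a barrier of 21.3 kcal/mol in the gas phase. In acetonitrile the conductor-like model raises the barrier by 1.1 kcal/mol and SMD raises it by 1.4 kcal/mol. In toluene the conductor-like model raises the barrier by 0.7 kcal/mol and SMD raises it by 0.9 kcal/mol. Between the two solvents in the conductor-like model the barrier differs by 0.4 kcal/mol, which counts as about the same. The charges are IAO charges. The labelled atoms are the ring atoms as drawn, S4, C2, C5, C7 and C9, and at them C2-S4 and C5-S4 break, C2-C9 and C7-C5 rise to double bonds, and C9-C7 drops to a single bond. Signs aside, the labelled atoms bear 0.63 e less charge at the transition state than at the reactant end of the path. In every 100 steps computed alike whose labelled atoms bear over 0.10 e less charge, signs aside, at the transition state, acetonitrile in the conductor-like model lowers the barrier in 31, raises it in 34 and leaves it about the same in 35: this step belongs to the 34 with the higher barrier; in SMD acetonitrile raises this step's barrier. B3LYP-D3(BJ)/def2-SVP puts this step's gas-phase barrier too low: on the same geometries ωB97M-V/def2-TZVP gives 35.1 kcal/mol.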